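The bonds that have to be made and broken are read off `C[C:8]#[CH:5].FC(F)(F)c1cccc([S:2][OH:1])c1>>C/[CH:8]=[CH:5]/[S@:2](c1cccc(C(F)(F)F)c1)=[O:1]`: C8-H1 and C5-S2 form, and O1-H1 breaks. As drawn, from left to right, this step is a syn addition of a sulfenic acid to an alkyne over five centres, giving the vinyl sulfoxide.

What stands on the left? `[CH:5]#[C:8]C` is propyne, a terminal alkyne. Its end carbon, C5, carries one hydrogen; its inner carbon, C8, carries the methyl group. The partner `[OH:1][S:2]c1cccc(C(F)(F)F)c1` is the sulfenic acid. S2 carries an aromatic ring with a trifluoromethyl group meta to the sulfur, and O1 carries H1.

What stands on the right? The product side holds one molecule, `C/C=C/[S@@](=O)c1cccc(C(F)(F)F)c1`, the vinyl sulfoxide.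

Where do the new bonds stand? The hydrogen H1 ends on C8, the carbon with the methyl group. S2 ends on C5, the end carbon of the former alkyne.

What becomes of C8-C5? It is a triple bond on the left and is drawn double on the right.

Which way round does that double bond lie? As drawn, the methyl group on C8 and the sulfur on C5 stand trans across C8-C5, and this places H1 on the same side as S2.

What becomes of the sulfur? The sulfur-oxygen bond is drawn single on the left and double on the right. The sulfur of the product is drawn as a stereocentre, with one configuration given.

The geometries, the harmonic frequencies and the energies all come from one level, B3LYP-D3(BJ)/def2-SVP in the gas phase; in this class two molecules become one; both reaction energies are differences between the separate, relaxed molecules of the two sides, product side less reactant side; free energies are for ideal gases at 298.15 K, each species at 1 atm. A correction of +13.7 kcal/mol leads from this step's reaction energy of -22.7 kcal/mol in electronic energy to -9.0 kcal/mol in free energy. The entropy term alone comes to +11.6 kcal/mol: the product is one molecule where two moved and turned freely, and that motion is now vibration; beside the entropy term stands +2.1 kcal/mol of zero-point energy and thermal enthalpy. Whatever the class, over 22,021 computed steps in which two molecules become one, the largest with 28 non-hydrogen atoms, the median of the corrections is +18.1 kcal/mol and four in five fall between +16.1 kcal/mol and +19.7 kcal/mol; so a step of no known class is estimated by its electronic reaction energy plus 18.1 kcal/mol, with 2.0 kcal/mol as the margin. The margin is too narrow for some kinds of joining, though, whose correction is only about 15 kcal/mol. Set apart as this class, 289 counted steps show a median correction of +15.2 kcal/mol, with +14.0 kcal/mol to +16.5 kcal/mol for four in five; the step told here stands under that range. Knowing the class sharpens the estimate: add 15.2 kcal/mol to the electronic reaction energy of a further step to reach the one in free energy, margin 1.3 kcal/mol, that range's farthest reach from its median; what the margin covers is the correction's spread, not the error of a reaction energy. For this step the count of molecules alone leads to -4.6 kcal/mol, the calculation to -9.0 kcal/mol: a gap of 4.4 kcal/mol, outside the count's margin of 2.0 kcal/mol. The class's rule on this step: -22.7 kcal/mol plus 15.2 kcal/mol gives -7.5 kcal/mol, 1.5 kcal/mol from the computed -9.0 kcal/mol, outside the class's margin of 1.3 kcal/mol; here the class's rule comes nearer.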